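In the pyrone `C[c:9]1[cH:3][cH:7]oc(=O)[cH:5]1`, C9 carries a methyl group, C7 is bonded to the ring oxygen and C5 is bonded to the carbonyl carbon of the ring. In the alkyne `CC(=O)[C:4]#[CH:6]`, C4 carries the acetyl group and C6 carries a hydrogen. The pyrone ring has six members, one of them an oxygen. The structure drawn on the other side is `CC(=O)[C:4]1=[CH:6][C@@H:7]2OC(=O)[C@H:5]1[C:9](C)=[CH:3]2`. Reading the two sides against each other, C5-C4 forms and C7-C6 forms. C9-C3 rises to a double bond, C5-C9 and C3-C7 each drop to a single bond, and C4-C6 drops from a triple to a double bond.

As drawn, from left to right, this step is a Diels-Alder reaction of a 2-pyrone with an alkyne.

From these structures the forecaster reasoned that the pyrone would act as a four-carbon diene running from C5 through C9 and C3 to C7. It concluded that both ends of that diene would bond to the alkyne in a single motion, and that no intermediate would form. The acetyl group on C4 should make C6 the electrophilic end of the alkyne. The forecaster mistook C7 for the most electron-rich end of the diene, supposing that the ring oxygen beside it and the methyl group on C9 push density towards it, when both in fact push density towards C5. On that supposition, the forecaster expected C7-C6 to change before C5-C4. Giving up the stabilisation of the pyrone ring and building the lactone bridge should add to the barrier, while the acetyl group should lower it. The forecaster inferred a figure for the barrier from that balance. It expected the transition state to be central.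

Energies are given in electronic energy at B3LYP-D3(BJ)/def2-SVP in the gas phase, unless something else is named, and a barrier is counted from the complex of the two partners. The charges are IAO charges and the bond orders are of Wiberg's kind, in the IAO basis.

The atoms to watch on the way up are C5 and C4, and C7 and C6: at 26% of the stretch of the path in which the bonds change the electronic energy at B3LYP-D3(BJ)/def2-SVP in the gas phase is 21.5 kcal/mol above the complex of the two partners, with C5-C4 at 2.48 Å (bond order 0.15), C7-C6 at 2.21 Å (0.26). Where on this stretch does the transition state lie? The transition state comes at 37% of the stretch of the path in which the bonds change.

The computed climb to that saddle point comes to a 26.1 kcal/mol barrier in electronic energy above the complex of the two partners at ωB97M-V/def2-TZVP//B3LYP-D3(BJ)/def2-SVP in the gas phase. Beside it stands a 23.3 kcal/mol barrier in electronic energy above the complex of the two partners at B3LYP-D3(BJ)/def2-SVP in the gas phase. The blind forecast of 21.0 kcal/mol for the barrier in electronic energy above the complex of the two partners at B3LYP-D3(BJ)/def2-SVP in the gas phase came out 2.3 kcal/mol too low. On the position of the saddle point, the blind forecast that the transition state would be central does not hold: judged by how far the bond changes have come at the transition state, 34% on average (under 40% early, over 60% late), the transition state is early; the per cent of the stretch says where it lies on the way, which is another measure.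

The two forming bonds can be set side by side at the saddle point: C7-C6 is further along than C5-C4 at the transition state. C7-C6 reaches half of its change at 41% of the stretch of the path in which the bonds change, and C5-C4 reaches half of its change at 56% of that stretch. Concerning the sequence, the blind forecast that C7-C6 would change before C5-C4 along the path has the numbers leaning in its favour: they put C7-C6 ahead, though not by enough on every measure for a firm call. The forecast that the path would run in one stage holds: along the path the bonds change in one stage.

Beyond the saddle point the atoms to watch remain C5, C4, C7 and C6: at 50% of the stretch of the path in which the bonds change the electronic energy at B3LYP-D3(BJ)/def2-SVP in the gas phase is 19.3 kcal/mol above the complex of the two partners, with C5-C4 at 2.26 Å (bond order 0.42), C7-C6 at 1.87 Å (0.66).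

At 50% of that stretch the path is not yet at its end: the energy there lies 51.4 kcal/mol above the minimum at the product end of the path. The calculation gives a reaction energy of -32.1 kcal/mol in electronic energy between the minima at the two ends of the path at B3LYP-D3(BJ)/def2-SVP in the gas phase.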